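The step as drawn is `CC[C:4](=[O:7])[CH:9]=[C:5]=[O:6].[CH:2]#[CH:3]>>CC[c:4]1[o:7][cH:2][cH:3][c:5](=[O:6])[cH:9]1`. As drawn, from left to right, this step is a [4+2] cycloaddition of an alpha-oxoketene with an alkyne to a 4H-pyran-4-one. O7-C2 and C5-C3 are the two bonds to be made. No bond breaks. On the left, the alpha-oxoketene is an open chain: C5, the ketene carbon, carries O6 and C9, and C9 bears one hydrogen and joins the ketone carbon C4, which holds O7 and an ethyl group. Its partner is acetylene, with one hydrogen on each of C2 and C3. On the right stands one six-membered ring of C4, O7, C2, C3, C5 and C9, with O7 as the ring oxygen, O6 as the carbonyl oxygen on C5 and the ethyl group on C4. C4-C9 rises to a double bond, while O7-C4 and C9-C5 each drop to a single bond. C2-C3 goes from a triple bond to a double bond. All energies are electronic energies in the gas phase; the geometries come from B3LYP-D3(BJ)/def2-SVP and stay the same at both levels; each reaction energy is taken between the separate, relaxed molecules of the two sides. From B3LYP/def2-SVP to B3LYP-D3(BJ)/def2-SVP this step's reaction energy goes from -59.3 kcal/mol to -64.2 kcal/mol; that is a shift of -4.9 kcal/mol. For this class (277 counted steps), the same change of level shifts the reaction energy by -6.0 kcal/mol in the median, by -7.2 kcal/mol to -4.8 kcal/mol in eight of ten; this step is among those counted and lies inside that span. Given a further step of the class, the reaction energy at B3LYP-D3(BJ)/def2-SVP is estimated as the one at B3LYP/def2-SVP less 6.0 kcal/mol, give or take 1.2 kcal/mol (how far the span above reaches from its median); it is the shift's spread that the margin measures: how near either level comes to the true value is another matter. On this step: -59.3 kcal/mol less 6.0 kcal/mol gives -65.3 kcal/mol, against -64.2 kcal/mol at B3LYP-D3(BJ)/def2-SVP; 1.1 kcal/mol apart, inside the margin.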